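The reaction as drawn is `C/[N:9]=[N+:1](\C)[N-:6]C(=O)C(F)(F)F.CC(=O)O[CH:5]=[CH2:4]>>CC(=O)O[C@H:5]1[N:9](C)[N:1](C)[N:6](C(=O)C(F)(F)F)[CH2:4]1`. The forecaster reasoned that the trifluoroacetyl group would drain charge from N6 and make that terminus the electrophilic end of the dipole, but this assignment is probably mistaken, as the electrophilic end is more likely N9. As drawn, from left to right, this step is a 1,3-dipolar cycloaddition of an azimine to an alkene. Partner A is `C/[N:9]=[N+:1](\C)[N-:6]C(=O)C(F)(F)F`, which bears N1, N6 and N9, and partner B is `[CH2:4]=[CH:5]OC(C)=O`, which bears C4 and C5.

Along the chain of partner A, N1 carries the formal positive charge and N6 the formal negative charge. N9 and N1 each bear a methyl group, and N6 bears the trifluoroacetyl group. In partner B the acetoxy group stands on C5, and C4 is the methylene end. N9 is doubly bonded to N1 in the drawing, N1 is singly bonded to N6, and C5 is doubly bonded to C4. In the product all three of these links are single bonds. Two bonds form, N9-C5 and N6-C4, and the product is a five-membered ring of N9, N1, N6, C4 and C5. Both methyl groups, the trifluoroacetyl group and the acetoxy group stay in place on that ring.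

The forecaster argued that the acetoxy oxygen would push density onto C4 and leave C5 the more electrophilic carbon. Having taken N6 for the electrophilic end, the forecaster expected the orbital match to be strongest between C4 and N6. N6-C4 should therefore be distinctly more advanced at the transition state, and N9-C5 should trail behind it. The forecaster reasoned that the trifluoroacetyl group would lower the empty orbital of the dipole and that the acetoxy group would raise the filled orbital of the alkene. It judged the height of the barrier from these orbitals and from the heavy substitution on the dipole. Both new bonds would still be well beyond their lengths in the ring. The dipole would have lost only part of its delocalization. The forecaster concluded that the transition state would be central, neither early nor late.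

The calculated route is the exo one, and the path runs in one stage. Energies are given in electronic energy at ωB97M-V/def2-TZVP//B3LYP-D3(BJ)/def2-SVP in the gas phase, unless something else is named, and a barrier is counted from the separated molecules. For the height of the climb, with the saddle point and the minima on both sides kept as optimised at B3LYP-D3(BJ)/def2-SVP, the barrier in electronic energy above the separated molecules in the gas phase comes to 9.3 kcal/mol at B3LYP-D3(BJ)/def2-TZVP, 7.0 kcal/mol at M06-2X/6-311+G(d,p), 10.7 kcal/mol at M06-2X/def2-TZVP and 9.2 kcal/mol at ωB97M-V/def2-TZVP. The blind forecast of 17.0 kcal/mol for the barrier in electronic energy above the separated molecules at ωB97M-V/def2-TZVP//B3LYP-D3(BJ)/def2-SVP in the gas phase lies 7.8 kcal/mol over the calculated value.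

Bending the two molecules into their saddle-point shapes costs energy: the electronic distortion energy of partner A at B3LYP-D3(BJ)/def2-SVP in the gas phase, 14.7 kcal/mol, is larger than that of partner B, 9.8 kcal/mol. Set against that cost is an electronic interaction energy of -23.3 kcal/mol between the two distorted partners at the transition state at B3LYP-D3(BJ)/def2-SVP in the gas phase. On the frontier orbitals, the gap from the HOMO of partner B to the LUMO of partner A at B3LYP-D3(BJ)/def2-SVP, 4.7 eV, is smaller than the gap from the HOMO of partner A to the LUMO of partner B at B3LYP-D3(BJ)/def2-SVP, 6.5 eV. Over the whole step, the calculation gives a reaction energy of -49.0 kcal/mol in electronic energy between the separate, relaxed molecules of the two sides at ωB97M-V/def2-TZVP//B3LYP-D3(BJ)/def2-SVP in the gas phase.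

Now the two new bonds. The optimised structure has an N6-C4 distance of 2.07 Å at the transition state. The forecast of 2.05 Å for N6-C4 is 0.02 Å shorter than the calculated value and counts as a hit. At the other end of the nitrogen chain stands an N9-C5 distance of 2.10 Å. The forecast of 2.35 Å for N9-C5 is 0.25 Å longer than the calculated value. In the closed ring these distances become an N9-C5 distance of 1.44 Å at the product end of the path and an N6-C4 distance of 1.47 Å.

By bond order is meant the Wiberg bond order in the IAO basis, by charge the IAO charge, at B3LYP-D3(BJ)/def2-SVP. The bond order of N9-C5 at the transition state, 0.40, and that of N6-C4, 0.39, are about the same. Within the old frame, the nitrogen chain carries an N9-N1 bond order of 1.29 at the transition state and an N1-N6 bond order of 1.19. The alkene unit carries a C5-C4 bond order of 1.44. Between the two molecules, partner B has given up 0.09 e of charge at the transition state, and partner A has taken up 0.09 e of charge at the transition state. As for the balance of the two new bonds, at the transition state, N6-C4 and N9-C5 are about equally far along, with a synchronicity of 0.98 at the transition state. Measured against the product, N9-C5 has covered 39% of the way to its product bond order at the transition state, and N6-C4 has covered 41% of the way to its product bond order. The bonds are thus more evenly advanced than in the forecast, which put N6-C4 distinctly ahead. The two forming bonds have made 40% of their change in bond order on average. The blind forecast that the transition state would be central does not hold: the transition state is early.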